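How far does the barrier for carbon dioxide opening this aziridine depend on the kind of calculation, and what should I allow for on the next step of its kind?

Let us start with what the drawing gives you. In `C[N:5]1C[CH:2]1C`, N5 carries a methyl group, and C2 carries a methyl group and one hydrogen. N5 and C2 are bonded to each other, and each is also bonded to an unlabelled methylene carbon, which closes a three-membered ring: this molecule is an aziridine. The other molecule, `O=[C:4]=[O:9]`, is carbon dioxide. Its carbon, C4, stands between two oxygens and holds each by a double bond, and O9 is the labelled one. At the start, C4 has no bond to nitrogen, and O9 has no bond to any atom but C4. The step as a whole is `C[N:5]1C[CH:2]1C.O=[C:4]=[O:9]>>C[N:5]1C[CH:2](C)[O:9][C:4]1=O`.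

What is called its class here: steps of two public data sets, computed anew, whose bonds form, break and change in order between the same elements and in the same pattern as this one's.

Now take the changes one at a time. Two bonds form. N5-C4 joins the ring nitrogen to the carbon of carbon dioxide, and C2-O9 joins the ring carbon that carries the methyl group to one of the oxygens. One bond breaks: C2-N5, the ring bond between the two substituted atoms, is lost. C4-O9 drops to a single bond, while the second oxygen on C4 keeps its double bond. Neither methyl group stands on a bond that changes, and the methylene carbon stays bonded to both of its neighbours. At the saddle point the reacting atoms form a ring of four atoms. The product, `C[N:5]1C[CH:2](C)[O:9][C:4]1=O`, is an oxazolidinone with a new five-membered ring made of N5, C4, O9, C2 and the methylene carbon. In it C2 bears O9, and N5 bears C4, which is now a carbonyl carbon.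

Electronic energies in the gas phase, barriers from the separated molecules; both levels on geometries from B3LYP-D3(BJ)/def2-SVP.

This step's barrier is 50.9 kcal/mol at M06-2X/def2-TZVP and 47.9 kcal/mol at ωB97M-V/def2-TZVP: it moves by -3.0 kcal/mol.

Eight of ten of the 121 steps of its class computed alike show a move between -2.4 kcal/mol and -0.1 kcal/mol, with a median of -1.0 kcal/mol: this step lies under the lower end of that span.

What to allow for on a next step of this class computed alike: 1.4 kcal/mol around the barrier at M06-2X/def2-TZVP with the class's median added, as in eight of ten or more of these steps.

For this step the sum is 49.9 kcal/mol and the barrier at ωB97M-V/def2-TZVP 47.9 kcal/mol: 2.0 kcal/mol apart, outside the allowance; taken as it is, the barrier at M06-2X/def2-TZVP misses that at ωB97M-V/def2-TZVP by 3.0 kcal/mol; this step is one of the 121 steps counted.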